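`CC[N+:2](=[CH2:9])[O-:3].C/[CH:1]=[N:8]/C`

Two bonds have to be made, C9-N8 and O3-C1, and the double bonds C9-N2 and N8-C1 have to become single bonds: `CC[N+:2](=[CH2:9])[O-:3].C/[CH:1]=[N:8]/C>>CC[N:2]1[CH2:9][N:8](C)[C@H:1](C)[O:3]1`. As drawn, from left to right, this step is a 1,3-dipolar cycloaddition of a nitrone to an imine. The nitrone `[CH2:9]=[N+:2]([O-:3])CC` contributes a row of three atoms: the methylene carbon C9, the nitrogen N2 and the oxygen O3. C9 bears two hydrogens and is doubly bonded to N2. N2 bears an ethyl group and the formal positive charge. O3 is bonded to N2 alone and bears the formal negative charge. The imine `C/[CH:1]=[N:8]/C` contributes two atoms, C1 and N8, and carries no formal charge. C1 bears a hydrogen and a methyl group, N8 bears a methyl group, and these two methyl groups are drawn on opposite sides of the double bond. The labels pair the ends of the two molecules: the methylene carbon C9 of the nitrone meets the imine nitrogen N8, and the nitrone oxygen O3 meets the imine carbon C1. C9-N2 drops to a single bond, and N8-C1 drops to a single bond. N2 and O3 remain joined by the single bond drawn in the nitrone. The product `CC[N:2]1[CH2:9][N:8](C)[C@H:1](C)[O:3]1` is an uncharged, saturated five-membered ring, closed by the new bonds C9-N8 and O3-C1. In it, N8 has three single bonds, and C1 is a stereocentre, drawn with one configuration, that bears O3, N8, its hydrogen and its methyl group. Geometries from B3LYP-D3(BJ)/def2-SVP; on them electronic energies in the gas phase, barriers from the separated molecules. From M06-2X/def2-TZVP to ωB97M-V/def2-TZVP this step's barrier goes from 10.7 kcal/mol to 10.2 kcal/mol: by -0.5 kcal/mol. In its class, 47 steps computed alike, the same change comes to -0.6 kcal/mol in the median and to between -1.1 kcal/mol and -0.2 kcal/mol in eight of ten: this step lies inside that span. Add the class's median to a barrier at M06-2X/def2-TZVP: in eight of ten or more of these steps the sum lay within 0.5 kcal/mol of the barrier at ωB97M-V/def2-TZVP; on a next step of the class allow for as much. For this step too the sum came within the allowance: 10.1 kcal/mol, 0.1 kcal/mol from its barrier at ωB97M-V/def2-TZVP; taken as it is, the barrier at M06-2X/def2-TZVP misses that at ωB97M-V/def2-TZVP by 0.5 kcal/mol; this step is one of the 47 steps counted.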